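`C/[CH:8]=[CH:2]/[CH-:9][N+:6](C1OCCO1)=[CH2:5]>>C[C@H:8]1[CH2:5][N:6](C2OCCO2)[CH:9]=[CH:2]1`

`C/[CH:8]=[CH:2]/[CH-:9][N+:6](c1ccc(C#N)cc1)=[CH2:5]>>C[C@H:8]1[CH2:5][N:6](c2ccc(C#N)cc2)[CH:9]=[CH:2]1`

Each of the two reactions drawn here, read from left to right, is a 1,5-electrocyclisation of a C-vinyl azomethine ylide.

One change separates the two structures: the group on N6. The 1,3-dioxolan-2-yl member carries a saturated ring with two oxygens, bonded to N6 through the carbon between those oxygens; the 4-cyanophenyl member carries a benzene ring, bonded to N6 at the carbon para to its cyano group. Everything else is shared. Each molecule is an open chain running C5, N6, C9, C2, C8. C5 is a methylene end, double-bonded to N6, which holds the formal plus charge. C9 holds the formal minus charge and is bonded to C2, C2 is double-bonded to C8, and C8 carries a methyl group. In the reaction the two ends of the chain join: C5-C8 forms, the one new bond. No bond breaks outright. N6-C5 drops to a single bond, C2-C8 drops to a single bond, and C9-C2 rises to a double bond. The changed group sits on N6, directly next to C5, which takes the new bond. N6 keeps its three neighbours, so it gains no bond partner and loses none. C8 ends up as a stereocentre bearing its methyl group. Each product is a neutral dihydropyrrole, a five-membered ring with one nitrogen that still carries the changed group.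

The level and the medium stay the same throughout: B3LYP-D3(BJ)/def2-SVP, in the gas phase; gaps of 1.0 kcal/mol or less are left uncalled; both kinds of energy are computed on one set of geometries, optimised at B3LYP-D3(BJ)/def2-SVP, with the harmonic frequencies from there; both members' barriers are counted from the reactant at its lowest located minimum; for the free energies every molecule counts as an ideal gas at 1 atm and 298.15 K.

In electronic energy one finds a barrier of 10.2 kcal/mol for the 1,3-dioxolan-2-yl member and of 8.4 kcal/mol for the 4-cyanophenyl member, a gap of 1.8 kcal/mol with the 4-cyanophenyl member as the lower.

In free energy the barrier is 11.0 kcal/mol for the 1,3-dioxolan-2-yl member and 9.6 kcal/mol for the 4-cyanophenyl member; the 4-cyanophenyl member's is the lower by 1.4 kcal/mol.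

With the change of the kind of energy the 1,3-dioxolan-2-yl member's barrier moves by +0.8 kcal/mol and the 4-cyanophenyl member's by +1.2 kcal/mol; with its sign, as the 4-cyanophenyl member's barrier less the 1,3-dioxolan-2-yl member's, the gap reads -1.8 kcal/mol and then -1.4 kcal/mol: a move of 0.4 kcal/mol.

Among 169 counted pairs that 127 reactions of the class form, barriers move by 0.3 kcal/mol in the median, gaps by 0.3 kcal/mol, each taken without its sign; in eight of ten pairs the gap moves by 0.5 kcal/mol at most; of the 86 pairs whose gap is called in electronic energy, the order in free energy is the same in 82, the reverse in none and too close to call in 4; this pair is among those counted.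

Turning to a further pair of the class, take the gap in electronic energy as the estimate of the gap in free energy, usually to within 0.5 kcal/mol; the barriers themselves move no further in this class: 0.3 kcal/mol in the median against 0.3 kcal/mol; the 0.5 kcal/mol comes from the spread of the gaps' moves and says nothing of the error of the harmonic treatment.

This pair's own move of the gap, 0.4 kcal/mol, lies within the 0.5 kcal/mol that covers eight cases of ten; the 4-cyanophenyl member has the lower barrier in electronic energy and in free energy alike: the order holds.

How often such an estimate holds was counted on some computed cases of the class; for further cases it may hold less often.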